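`C[C:4](=O)[O:7]/[CH:1]=[CH:5]\[CH:8]=[N:2]\c1cccc(Cl)c1>>C[C:4](=O)[N:2](c1cccc(Cl)c1)/[CH:8]=[CH:5]\[CH:1]=[O:7]`

`C[C:4](=O)[O:7]/[CH:1]=[CH:5]\[CH:8]=[N:2]\c1ccccc1F>>C[C:4](=O)[N:2](c1ccccc1F)/[CH:8]=[CH:5]\[CH:1]=[O:7]`

The two reactions shown share their class: either one, taken from left to right as drawn, is a 1,5-shift of an acyl group from oxygen to nitrogen.

One change separates the two: the aryl group on N2 is a 3-chlorophenyl ring in the 3-chlorophenyl member and a 2-fluorophenyl ring in the 2-fluorophenyl member.

Left-hand side, both members: an acetyl group, with C4 as its carbonyl carbon, is bonded through O7 to C1. C1 is double-bonded to C5, C5 is singly bonded to C8, and C8 is double-bonded to N2, which carries the aryl ring. One end of the chain is an enol acetate, the other an imine.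

Right-hand side, both members: the acetyl group is on N2, which now holds C4, C8 and the aryl ring, making it an amide nitrogen. C1 is an aldehyde carbon at the other end of the chain, with O7 as its carbonyl oxygen.

Bond changes, told once for both: N2-C4 forms and O7-C4 breaks. C1-O7 rises to a double bond, and so does C8-C5. N2-C8 drops to a single bond, and so does C5-C1.

Where the varied group is: on both sides of each reaction the ring is bonded directly to N2, an atom whose bonds change. The halogens are out on the ring. In the 3-chlorophenyl member the chlorine is meta to the ring carbon bonded to N2; in the 2-fluorophenyl member the fluorine is ortho to that carbon.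

Both reaction energies are defined alike: the difference between the reactant and the product, each at its lowest located minimum, with the left-hand side subtracted; the structures of reactants and products were optimised once, at B3LYP-D3(BJ)/def2-SVP, and both levels use them; which member has the lower, that is the more negative, reaction energy is said only for differences above 1.0 kcal/mol; only the level changes; the reaction energies stay electronic and in the gas phase.

For the reaction energy at B3LYP/def2-SVP the calculation returns 3.7 kcal/mol for the 3-chlorophenyl member and 0.1 kcal/mol for the 2-fluorophenyl member; the difference comes to 3.6 kcal/mol, and the lower value belongs to the 2-fluorophenyl member.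

Taken at B3LYP-D3(BJ)/def2-SVP, the reaction energy is -1.5 kcal/mol in the 3-chlorophenyl member's case and -5.7 kcal/mol in the 2-fluorophenyl member's: a difference of 4.2 kcal/mol, and the 2-fluorophenyl member lies lower.

Subtracting the 3-chlorophenyl member's reaction energy from the 2-fluorophenyl member's gives the energy of a formal exchange: the 2-fluorophenyl member's reaction forwards, the 3-chlorophenyl member's backwards.

The shifts from B3LYP/def2-SVP to B3LYP-D3(BJ)/def2-SVP are -5.2 kcal/mol (the 3-chlorophenyl member) and -5.8 kcal/mol (the 2-fluorophenyl member): the difference goes from -3.6 kcal/mol to -4.2 kcal/mol, a change of 0.6 kcal/mol.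

From 149 reactions of this class 170 pairs were formed and counted: signs aside, the median is 2.9 kcal/mol for a reaction energy's shift and 0.6 kcal/mol for a difference's change, and 2.2 kcal/mol bounds the change in eight pairs out of ten; a lower member is named at B3LYP/def2-SVP in 112 pairs; at B3LYP-D3(BJ)/def2-SVP that member stays lower in 101, gives way in none, and the call is too close in 11; that count includes this pair.

If the pair is a new one of this class, estimate the difference at B3LYP-D3(BJ)/def2-SVP by the one at B3LYP/def2-SVP; eight times out of ten the two lie within 2.2 kcal/mol; the ranking is kept in 101 of 112 ranked pairs; for a single reaction energy the median shift is 2.9 kcal/mol, two times the difference's 0.6 kcal/mol or more; the 2.2 kcal/mol reflects how the differences scatter, not how accurate either level is.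

The rule, applied to this pair, misses by 0.6 kcal/mol, within the 2.2 kcal/mol allowed; the 2-fluorophenyl member stays the lower member, at B3LYP/def2-SVP and at B3LYP-D3(BJ)/def2-SVP.

How often such an estimate holds was counted on some computed cases of the class; for further cases it may hold less often.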